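We begin with what the forecaster had in front of it: the structures, the bonds that change, the level and the medium. It could see no number of the calculation. We put the step on the board: `CC/[N:4]=[C:5](\C)[O:2][C:9](=O)C1OCCO1>>CC[N:4]([C:5](C)=[O:2])[C:9](=O)C1OCCO1`.

As drawn, from left to right, this step is a Mumm rearrangement.

We read the drawing from left to right. N4 carries the ethyl group and is drawn double to C5. C5 carries the methyl group, and O2 bridges C5 and C9. C9 is a carbonyl carbon joined to the dioxolane ring. In the product N4 is singly bonded to both C5 and C9, and O2 is a carbonyl oxygen on C5. N4-C9 forms and O2-C9 breaks. C5-O2 rises to a double bond and C5-N4 drops to a single bond.

Now we follow the forecaster's reasoning. The forecaster pictured a cyclic transition state in which N4 would add to C9 as O2 let go. It reasoned that the oxygen-bearing ring carbon next to C9 would make C9 a somewhat better acceptor. It reasoned that O2 would stay on C5 as a carbonyl oxygen, and that this should lower the cost of cleaving O2-C9. The forecaster judged that the awkward approach of N4 to C9 would set the barrier. At the transition state it expected N4-C9 to be on its way and O2-C9 to be moderately stretched. The forecaster thought that a downhill step should pull the saddle toward the reactant side, but that the constrained ring should keep bond making and breaking balanced. It concluded that the transition state would be central.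

Now we turn to the calculation.

Unless something else is named, barriers are counted from the minimum at the reactant end of the path and given in electronic energy, in the gas phase, at ωB97M-V/def2-TZVP//B3LYP-D3(BJ)/def2-SVP.

For the whole step we write down a reaction energy that comes to -17.8 kcal/mol between the minima at the two ends of the path, in electronic energy at ωB97M-V/def2-TZVP//B3LYP-D3(BJ)/def2-SVP in the gas phase. For the climb, the calculation gives a 13.1 kcal/mol barrier above the minimum at the reactant end of the path, in electronic energy at ωB97M-V/def2-TZVP//B3LYP-D3(BJ)/def2-SVP in the gas phase.

The blind forecast of 28.0 kcal/mol for the barrier in electronic energy above the minimum at the reactant end of the path at ωB97M-V/def2-TZVP//B3LYP-D3(BJ)/def2-SVP in the gas phase was 14.9 kcal/mol too high.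

We move on to the geometry, starting with the new bond. The calculation ends this bond as N4-C9 at 1.41 Å at the product end of the path, and the optimised transition state has N4-C9 at 1.84 Å at the transition state.

The forecast of 1.95 Å for N4-C9 was 0.11 Å too long, which counts as a hit.

Next comes the bond that breaks: the path starts with O2-C9 at 1.38 Å at the reactant end of the path, and the optimised structure then has O2-C9 at 1.66 Å at the transition state.

The forecast of 1.75 Å for O2-C9 was 0.09 Å too long, which counts as a hit.

How far have the electrons moved, and how far have the bonds come?

The charges are IAO charges and the bond orders are of Wiberg's kind, in the IAO basis, at B3LYP-D3(BJ)/def2-SVP.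

We take the atoms one at a time. For the oxygen the calculation has -0.33 e on O2 at the reactant end of the path and -0.41 e on O2 at the transition state. For the nitrogen we write -0.32 e on N4 at the reactant end of the path and -0.26 e on N4 at the transition state. For the acyl carbon we write 0.50 e on C9 at the reactant end of the path and 0.46 e on C9 at the transition state.

On to the bonds themselves. The saddle point of the path carries a bond order of 0.45 for N4-C9 and a bond order of 0.57 for O2-C9. Around C5 the calculation has a bond order of 1.24 for C5-O2 and a bond order of 1.58 for C5-N4.

N4-C9 has made 40% of its change in bond order, and O2-C9 has made 42% of its change in bond order. The two forming and breaking bonds have made 41% of their change in bond order on average.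

The blind forecast that the transition state would be central holds: the saddle point is central.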